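The step is drawn as `CN(C)C(=O)[C:2]#[N+:9][S-:6].CC(C)(C)[C:5]#[CH:3]>>CN(C)C(=O)[c:2]1[n:9][s:6][c:5](C(C)(C)C)[cH:3]1`. As drawn, from left to right, this step is a 1,3-dipolar cycloaddition of a nitrile sulfide to an alkyne. In the nitrile sulfide, C2 carries the carbonyl carbon of a dimethylamide group and is triply bonded to N9, which bears a formal positive charge. N9 is also bonded to the terminal atom S6, which bears a formal negative charge. In the alkyne, C5 carries a tert-butyl group, C3 carries one hydrogen, and a triple bond joins these two carbons. Two bonds form. C2-C3 joins the carbon bearing the amide carbonyl to the hydrogen-bearing alkyne carbon, and S6-C5 joins the sulfur to the alkyne carbon bearing the tert-butyl group. The new bonds close a five-membered ring that runs C2, N9, S6, C5, C3. C2-N9 and C3-C5, drawn as triple bonds in the reactants, are ring bonds in the product. The product has no formal charge on N9 or S6. A solvent model enters by single points alone, on the geometries optimised in the gas phase; barriers are heights above the separated molecules; every barrier here is an electronic energy at B3LYP-D3(BJ)/def2-SVP. For this step a barrier of 5.5 kcal/mol in the gas phase stands beside one of 7.2 kcal/mol in a conductor-like polarizable continuum model of acetonitrile; the shift with the change of medium is +1.7 kcal/mol. In the class as counted, 413 steps, the median shift of the barrier is +2.5 kcal/mol; eight of ten lie between +1.9 kcal/mol and +3.8 kcal/mol; this step belongs to those counted and lies below that span. If a further step of this class is in question, the class's rule gives that step's barrier in the conductor-like model of acetonitrile as the one in the gas phase plus 2.5 kcal/mol; the margin that goes with the estimate is 1.3 kcal/mol, the span's greatest distance from the median; the margin is as wide as the shift scatters in the class and says nothing of a model's accuracy; with 1.3 kcal/mol of margin on 2.5 kcal/mol, eight cases of ten share the sign of the shift, while its size runs from +1.9 kcal/mol to +3.8 kcal/mol. This step's barrier by the rule is 5.5 kcal/mol plus 2.5 kcal/mol, which is 8.0 kcal/mol, beside 7.2 kcal/mol computed in the conductor-like model of acetonitrile, so that 0.8 kcal/mol lies between the two, inside the margin; the barrier in the gas phase, left as it is, lies 1.7 kcal/mol from the value computed in the conductor-like model of acetonitrile; the margin goes by the span's longer side, so a step past the end that lies nearer the median may still be inside it.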